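What would somebody think on seeing `C[CH2:7][O:9][C:4](=O)[NH:5]O` beside `C[CH2:7][NH:5]O` and `O=[C:4]=[O:9]`? The forecaster thought of an ethyl group handed from oxygen to nitrogen within one molecule while carbon dioxide is expelled.

Which bonds change between the drawn structures? C7-N5 forms. C7-O9 breaks, and N5-C4 breaks. The four reacting atoms C7, O9, C4 and N5 make up a ring of four atoms at the transition state.

How high did the forecaster expect the barrier to be? The forecaster reasoned that C7 would have to be released by O9 and taken up by N5 from the same side. It reasoned that such a square arrangement around the migrating carbon should give poor overlap between the breaking and the forming bond, so the barrier should be very high. The forecaster mistook the nitrogen for a good nucleophile, made more so by the hydroxyl group next to it, though a carbamate nitrogen shares its lone pair with the carbonyl group and is a weak nucleophile. It thought that carbon dioxide as a very stable leaving fragment should keep the barrier from being higher still.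

What did the forecaster expect of the geometry? The forecaster pictured C7-O9 as substantially broken and strongly stretched at the transition state. For N5-C4 it expected only a moderate lengthening, since the carbonyl carbon would become linear carbon dioxide only once the ethyl group had left O9. The forecaster judged that breaking and forming in the ethyl transfer would be about evenly balanced, while the bond from nitrogen to the carbonyl carbon would be only partly loosened. The forecaster concluded that the transition state should be central.

What does the ring look like at the saddle point? The calculation gives C7-N5 at 2.34 Å and C7-O9 at 2.24 Å and N5-C4 at 1.49 Å at the transition state.

How are bond orders meant in what comes next? In this text by bond order is meant the Wiberg bond order in the IAO basis, by charge the IAO charge, at B3LYP-D3(BJ)/def2-SVP on the data set's geometries. For the two bonds to the migrating carbon the calculation gives a bond order of 0.31 for C7-N5 at the transition state and a bond order of 0.30 for C7-O9. For the two bonds within the carbamate unit it gives a bond order of 0.86 for N5-C4 and a bond order of 1.39 for C4-O9.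

How far has each bond come? On the bond that forms: C7-N5 has made 30% of its change in bond order. On the two that break: C7-O9 has made 67% of its change in bond order, and N5-C4 has made 26% of its change in bond order. Over the whole set, on average the three forming and breaking bonds stand at 41% of their change in bond order.

Where does the charge sit in the ring? The calculation gives a charge of -0.03 e on C7 and a charge of -0.51 e on O9, with a charge of 0.57 e on C4 and a charge of -0.19 e on N5.

By what convention are the energies given? For all of them the level is B3LYP-D3/TZVP in the gas phase and the energies are given in electronic energy, unless something else is named; a barrier is counted from the reactant as the data set optimised it on its own. The energies are the RGD1 data set's own, at B3LYP-D3/TZVP; the set assigned the saddle point to this reaction with a trained classifier and reports no path followed from it at a DFT level; bond orders and charges are ours, at B3LYP-D3(BJ)/def2-SVP on the data set's geometries.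

How high is the saddle point? The calculation gives a 58.9 kcal/mol barrier in electronic energy at B3LYP-D3/TZVP in the gas phase (above the reactant as the data set optimised it on its own).

What does the step give back? The calculation gives a reaction energy of -8.3 kcal/mol in electronic energy at B3LYP-D3/TZVP in the gas phase (between the molecules of the two sides, each as the data set optimised it on its own).

And the back reaction, from the hydroxylamine and carbon dioxide? The calculation gives a 67.2 kcal/mol reverse barrier in electronic energy at B3LYP-D3/TZVP in the gas phase (above the separate products, each as the data set optimised it on its own).

What became of the guesses? On the barrier: the blind forecast of 55.0 kcal/mol for the barrier in electronic energy at B3LYP-D3/TZVP in the gas phase (above the reactant as the data set optimised it on its own) came out 3.9 kcal/mol too low.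

On the bond from the ethyl carbon to oxygen: the blind forecast of 2.05 Å for C7-O9 at the transition state came out 0.19 Å too short.

On the bond from nitrogen to the carbonyl carbon: the forecast of 1.65 Å for N5-C4 came out 0.16 Å too long.

On the place of the saddle point: the blind forecast that the transition state would be central holds: the saddle point is central.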